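Next to the metal sit the groups of this step: `O=S1(=O)Cc2ccccc2[C:2](=[O:1])C1.[RuH2:5]<-1<-2(<-[NH:4](CC[P]2(C(C)C)C(C)C)CC[P]1(C(C)C)C(C)C)<-[C-]#[O+]>>O=S1(=O)Cc2ccccc2[C@H:2]([O-:1])C1.[RuH+:5]<-1<-2(<-[P](C(C)C)(C(C)C)CC[NH:4]1CC[P]2(C(C)C)C(C)C)<-[C-]#[O+]`. The ligands of Ru5 at the start include carbon monoxide and an amine pincer with two diisopropylphosphino arms. Ru5 also carries H5, and N4 of the pincer carries H4. An arrow in the drawing is a bond whose two electrons come from the ligand. The neural network potential OrbMol v2 supplied both energies and geometries. The partner is a ketone, with its C2-O1 carbonyl in a six-membered ring that holds a sulfone group and shares an edge with a benzene ring. By the drawing, C2-H5 forms, and Ru5-H5 breaks. In kind, the step is a hydride transfer from ruthenium to a carbonyl carbon, which gives an ion pair. The drawn end holds an alkoxide oxygen O1 on C2, with the former H5 now on that carbon, and a cationic ruthenium centre that keeps N4, the carbon monoxide and both phosphorus arms.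

The drawing leaves several questions open. How do the partners lie in the first minimum, where do H5 and H4 sit at the saddle point, what holds these two hydrogens in the second minimum, and what does the passage cost in energy? At the start the two drawn molecules form a single complex. No bond lengths are given for the start and the end, as too few were checked. At the transition state C2-H5 stands at 1.72 Å, and the angle Ru5-H5-C2 is 149° at the saddle point. Ru5-H5 stands at 1.77 Å in the transition structure, and at the saddle point Ru5-N4 measures 2.19 Å. O1···H4 is 1.85 Å at the transition state, and the angle N4-H4-O1 is 166° in the transition structure. N4-H4 is 1.03 Å in the transition state, and O1-C2 is 1.24 Å in the transition state. At the end H4 is still on N4 and holds O1, and the two ions lie together as a pair. It is not drawn, but at the end H5 is still held by Ru5 as well.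

OrbMol v2 imitates ωB97M-V/def2-TZVPD, and a small network taught at this level on similar steps corrected its electronic energies. Zero-point energy is left out of the electronic energies, while a hydrogen moves in this step. The measure is gas-phase electronic energy, from the starting minimum. From the first minimum the step takes a climb of 4.5 kcal/mol to the saddle point. The start is one located arrangement of the partners, in one conformer, which need not be the lowest. The step ends 3.9 kcal/mol below its start, which leaves 8.4 kcal/mol for the reverse step. The earlier and later steps of the cycle were not computed.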